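`N#C[C:9]#[N+:7][O-:6].COC(=O)[C:1]1=[CH:2]C(=O)C=CC1=O`

The ring in which the bonds change at the saddle point holds five reacting atoms, C1, C2, C9, N7 and O6, in the reaction `N#C[C:9]#[N+:7][O-:6].COC(=O)[C:1]1=[CH:2]C(=O)C=CC1=O>>COC(=O)[C@@:1]12C(=O)C=CC(=O)[C@@H:2]1[C:9](C#N)=[N:7][O:6]2`. The step drawn here, read from left to right, is a 1,3-dipolar cycloaddition of a nitrile oxide to an alkene.

What do the drawn structures demand? The left side has two molecules. In `N#C[C:9]#[N+:7][O-:6]`, C9 carries a cyano group and is joined to N7, and N7 is joined to O6. The other molecule, `COC(=O)[C:1]1=[CH:2]C(=O)C=CC1=O`, is a six-membered ring with an ester group. The ester group stands on C1, C2 carries a hydrogen, and these two atoms share a double bond. Two bonds form: C9-C2 and O6-C1. C2-C1 drops to a single bond. C9-N7 is drawn triple on the left and double on the right.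

Two questions stay open from these drawings. How high is the barrier to this step, and what is its reaction energy? Each answer also belongs to a level, and the levels here have to be taken one at a time.

The saddle point and the minima on both sides were optimised at B3LYP-D3(BJ)/def2-SVP. Every other level in this account is a single point on those geometries. Here the level is B3LYP-D3(BJ)/def2-SVP in the gas phase, energies are told in electronic energy and a barrier is measured from the separated molecules, save where something else is named.

What stands at the level that found the geometries? For the saddle point, the calculation arrives at a barrier of 7.2 kcal/mol at B3LYP-D3(BJ)/def2-SVP in the gas phase, in electronic energy, above the separated molecules. Between the two sides of the reaction there is a -32.0 kcal/mol reaction energy at B3LYP-D3(BJ)/def2-SVP in the gas phase, in electronic energy, between the separate, relaxed molecules of the two sides.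

Next in line is B3LYP/def2-SVP, with the dispersion term taken off. This single point places the saddle point at a barrier of 15.9 kcal/mol at B3LYP/def2-SVP//B3LYP-D3(BJ)/def2-SVP in the gas phase, in electronic energy, above the separated molecules. The two sides of the reaction stand apart by a -24.2 kcal/mol reaction energy at B3LYP/def2-SVP//B3LYP-D3(BJ)/def2-SVP in the gas phase, in electronic energy, between the separate, relaxed molecules of the two sides. What does the dispersion term do at this saddle point? At B3LYP-D3(BJ)/def2-SVP, in electronic energy, the D3(BJ) dispersion term lowers the barrier, counted from the separated molecules, by 8.7 kcal/mol.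

The remaining level, ωB97M-V/def2-TZVP, differs from the other two in functional and in basis set. Its single point on the saddle point yields a barrier of 11.1 kcal/mol at ωB97M-V/def2-TZVP//B3LYP-D3(BJ)/def2-SVP in the gas phase, in electronic energy, above the separated molecules. For the two sides of the reaction it yields a -43.2 kcal/mol reaction energy at ωB97M-V/def2-TZVP//B3LYP-D3(BJ)/def2-SVP in the gas phase, in electronic energy, between the separate, relaxed molecules of the two sides. What is the shift against the geometry's own level? From B3LYP-D3(BJ)/def2-SVP to ωB97M-V/def2-TZVP//B3LYP-D3(BJ)/def2-SVP the barrier, counted from the separated molecules, rises by 3.9 kcal/mol; both barriers are in electronic energy in the gas phase.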